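Reading `C=C[CH:4]=[C:5]=O.CCO[CH:1]=[CH2:2]>>C=C[C@@H:4]1[C:5](=O)[C@@H:1](OCC)[CH2:2]1` from left to right, begin with what sits on the four reacting atoms. On the left stands the ketene `C=C[CH:4]=[C:5]=O`. Its carbon C5 carries no hydrogen; its two neighbours are the oxygen and C4, each joined to it by a double bond. C4 carries one hydrogen and a vinyl group, the one substituent on the ketene. The double bond of that vinyl group stands next to the C4-C5 double bond, with one single bond between them. The partner is the alkene `[CH2:2]=[CH:1]OCC`. C1 carries one hydrogen and the oxygen of an ethoxy group, while C2 is a methylene end with two hydrogens and no substituent.

As drawn, from left to right, this step is a [2+2] cycloaddition of a ketene with an alkene to a cyclobutanone.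

Two new bonds join the partners. C4-C2 forms, linking the ketene carbon that bears the vinyl group to the methylene end. C5-C1 forms, linking the carbonyl carbon to the alkene carbon that bears the ethoxy group. C4-C5 drops to a single bond, and C1-C2 drops to a single bond. The oxygen stays on C5, which ends up as a ketone carbon with its carbon-oxygen double bond intact. No hydrogen moves from one atom to another: C4 and C1 each still carry one, and C2 still carries two.

The product is `C=C[C@H:4]1[CH2:2][C@H:1](OCC)[C:5]1=O`. Its ring holds four carbon atoms, one of them the ketone carbon. Going round the ring from the ketone carbon, the atoms run C5, C4, C2, C1 and back to C5. C5 now has a substituted ring carbon on each side: C4 with the vinyl group and C1 with the ethoxy group. C2 remains a methylene group and sits between C4 and C1. As drawn, the vinyl group and the ethoxy group both come through the step unchanged. C4 and C1 are stereocentres in the product, each carrying four different groups.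

How far a bond has come means the share that it has made of its change in Wiberg bond order between the path's two ends; energies are electronic, at B3LYP-D3(BJ)/def2-SVP, in the gas phase, counted from the complex of the two partners. 23.3 kcal/mol up to the saddle point, -15.1 kcal/mol from end to end of the path. At the saddle point C4-C2 measures 2.53 Å (bond order 0.28) and C5-C1 measures 1.69 Å (bond order 0.66). 51%: so far, on the mean, the two forming bonds have come at the saddle point; over 53 steps of the class, computed alike, the median is 41%, and the middle eight tenths run from 26% to 49%: this step lies over the upper end of that span. Up to a reaction energy of -28.4 kcal/mol, their median, these steps make up the more downhill half, with saddle points at a median of 30%; the other half at 47%: in this class the bonds have come less far at the saddle points of the more downhill steps; this step is of the less downhill half. Beside two other classes computed alike, from the most downhill on, each with its median reaction energy and the median of how far the bonds have come at its saddle points: 405 steps of the kind a 1,3-dipolar cycloaddition of a sulfine (a thiocarbonyl oxide) to an alkyne: -57.5 kcal/mol, 30%; this step's own class, 53 steps: -28.4 kcal/mol, 41%; 408 steps of the kind a cheletropic loss of sulfur dioxide from a 3-sulfolene to a diene: +1.1 kcal/mol, 54%. Over the steps of this step's class the bond in C4-C2's place is the further along at the saddle point in 0 of every 100, the one in C5-C1's place in 100; in 0 the two are level or no call can be made; in this step C5-C1 is the further along. Eight of ten or more of the steps of this step's class keep within 15 points of its median; allow for as much on a next step of the class; less far the more downhill that next step is. At the more reliable ωB97M-V/def2-TZVP the median reaction energy for the 1,3-dipolar cycloaddition of a sulfine to an alkyne would be about -50 kcal/mol in place of -57.5 kcal/mol. At ωB97M-V/def2-TZVP the median reaction energy for the cheletropic loss of sulfur dioxide from a 3-sulfolene to a diene would be about +14 kcal/mol in place of +1.1 kcal/mol.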